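`F/[CH:8]=[CH:6]/[CH:4]=[CH2:5].O=C[C:3](Br)=[CH2:7]`

Before any number is quoted, what has to happen to the atoms? Two bonds form, C5-C3 and C8-C7, and they join the diene `[CH2:5]=[CH:4]/[CH:6]=[CH:8]/F` to the alkene `[CH2:7]=[C:3](Br)C=O`. Within the diene, C5-C4 drops to a single bond, C6-C8 drops to a single bond, and C4-C6 rises to a double bond. In the other partner, C3-C7 drops to a single bond. The product `O=C[C@@:3]1(Br)[CH2:5][CH:4]=[CH:6][C@@H:8](F)[CH2:7]1` carries a ring of six atoms as drawn, with bromine and the aldehyde group on C3 and fluorine on C8. At the transition state the reacting atoms form a ring of six atoms, endo, with the diene s-cis.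

How high is the barrier of this step? A sceptic has to ask back: which energy, which method, and counted from where? One convention has to be fixed at the outset: what follows is electronic energy at ωB97M-V/def2-TZVP on geometries from B3LYP-D3(BJ)/def2-SVP in the gas phase wherever nothing else is named, with each barrier counted from the separated molecules. Under that convention the saddle point stands at a barrier of 16.2 kcal/mol in electronic energy above the separated molecules at ωB97M-V/def2-TZVP//B3LYP-D3(BJ)/def2-SVP in the gas phase.

What if the two molecules meet and settle into a complex on the way to the saddle point? With that zero the calculation finds a barrier of 17.9 kcal/mol in electronic energy above the complex of the two partners at ωB97M-V/def2-TZVP//B3LYP-D3(BJ)/def2-SVP in the gas phase. How far apart do the two zeros lie at the level of the geometries themselves? There, counted from the complex of the two partners the barrier in electronic energy at B3LYP-D3(BJ)/def2-SVP in the gas phase is 3.5 kcal/mol higher than counted from the separated molecules. The depth of the complex is no sharp number here: in a double-zeta basis close partners borrow each other's basis functions, and that lowers both the complex and the transition state by a few kcal/mol against the separated molecules.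

Next question: the geometries stay as they are, and what does each method make of them? The answer is a spread of values: on the geometries optimised at B3LYP-D3(BJ)/def2-SVP, the saddle point's and those of the minima on both sides, the barrier in electronic energy above the separated molecules in the gas phase comes to 8.9 kcal/mol at B3LYP-D3(BJ)/def2-SVP, 8.5 kcal/mol at B3LYP-D3(BJ)/6-31G(d), 11.7 kcal/mol at M06-2X/6-31G(d), 15.3 kcal/mol at M06-2X/def2-TZVP and 16.2 kcal/mol at ωB97M-V/def2-TZVP. How does each stand against the geometry's own level? For the change of basis alone, set against B3LYP-D3(BJ)/def2-SVP, B3LYP-D3(BJ)/6-31G(d)//B3LYP-D3(BJ)/def2-SVP moves the barrier, counted from the separated molecules, by 0.4 kcal/mol, which counts as about the same, both in electronic energy in the gas phase. With another functional, set against B3LYP-D3(BJ)/def2-SVP, M06-2X/6-31G(d)//B3LYP-D3(BJ)/def2-SVP raises the barrier, counted from the separated molecules, by 2.8 kcal/mol, both in electronic energy in the gas phase. With that functional and the triple-zeta basis, set against B3LYP-D3(BJ)/def2-SVP, M06-2X/def2-TZVP//B3LYP-D3(BJ)/def2-SVP raises the barrier, counted from the separated molecules, by 6.4 kcal/mol, both in electronic energy in the gas phase.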